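What the forecaster had before it was limited: the two structures, the bonds that change, the level, the medium and the question asked. It had no number of the calculation, neither an energy nor a distance nor a bond order. The step it faced is drawn as `C[C:8]#[C:9][C@@H:1](C(F)(F)F)[O:4][CH:6]=[CH2:7]>>C[C:8]([CH2:7][CH:6]=[O:4])=[C:9]=[CH:1]C(F)(F)F`. The step drawn here, read from left to right, is a propargyl Claisen-type [3,3]-sigmatropic rearrangement to an allene. In the computed transition state, the group on the carbon losing its bond to oxygen is pseudo-axial: seen along the breaking bond, it lies nearer than that carbon's hydrogen to the carbon beyond the oxygen; the pseudo-equatorial arrangement was not computed, so this barrier is that of the pseudo-axial arrangement alone and is not shown to be the reaction's lowest.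

Reading the labels gives the frame of the problem. C1 carries a hydrogen, the trifluoromethyl group, the oxygen O4 and the alkyne carbon C9. O4 links C1 to the vinyl unit C6 and C7, with C7 as its methylene end. The alkyne runs from C9 to C8, and C8 carries a methyl group. In the drawn product C7-C8 forms and O4-C1 breaks. The oxygen O4 thus leaves C1 and stays on C6. C6-O4 rises to a double bond, which gives the aldehyde at C6, and C7-C6 drops to a single bond. C1-C9 rises to a double bond, and C9-C8 drops from a triple to a double bond, so that C9 is the middle carbon of the allene. The reacting atoms C7, C6, O4, C1, C9 and C8 form a ring of six atoms at the transition state.

The forecaster reasoned that two features of this substrate would push the barrier upward. It reasoned that the alkyne terminus C8 and the allene product would make the transition state geometrically less comfortable. It argued that the trifluoromethyl group on C1 would destabilise the partial positive charge that C1 should carry as the carbon-oxygen bond lengthened. The forecaster expected a long forming bond between the methylene carbon C7 and the alkyne carbon C8. It reasoned that O4-C1 would be stretched to a shorter distance since carbon-oxygen bonds were thought shorter and stiffer than the forming carbon-carbon bond. The forecaster concluded that the trifluoromethyl group would keep the breaking bond from running far ahead. It expected neither bond change to be strongly advanced over the other, and that should place the transition state centrally between reactant and product.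

The path has a single stage, and the saddle point on it shows a single imaginary frequency of 522i cm-1. In the product the new bond stands as C7-C8 at 1.52 Å at the product end of the path, and the optimised saddle point has C7-C8 at 2.21 Å at the transition state. The forecast of 2.25 Å for C7-C8 is 0.04 Å longer than the calculated value and counts as a hit. The breaking bond stands in the reactant as O4-C1 at 1.41 Å at the reactant end of the path, and at the saddle point the calculation places O4-C1 at 1.82 Å at the transition state. The forecast of 1.95 Å for O4-C1 is 0.13 Å longer than the calculated value and counts as a hit. Both bonds move in the imaginary mode: C7-C8 makes up 45% of the stretching of the two forming and breaking bonds in the imaginary mode, and O4-C1 makes up 55% of the stretching of the two forming and breaking bonds in the imaginary mode.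

By bond order is meant the Wiberg bond order in the IAO basis, by charge the IAO charge, at B3LYP-D3(BJ)/def2-SVP. On that scale the saddle point carries C7-C8 with a bond order of 0.33 at the transition state and O4-C1 with a bond order of 0.49. Elsewhere in the ring the same structure has C6-O4 with a bond order of 1.36 and C1-C9 with a bond order of 1.36. The ring's remaining two bonds stand with C7-C6 with a bond order of 1.52 and C9-C8 with a bond order of 2.37. C7-C8 has made 33% of its change in bond order, and O4-C1 has made 49% of its change in bond order. On average the two forming and breaking bonds stand at 41% of their change in bond order. The blind forecast that the transition state would be central holds: this is a central transition state.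

Turning to the heights along the path, energies are given in electronic energy at ωB97M-V/def2-TZVP//B3LYP-D3(BJ)/def2-SVP in the gas phase, unless something else is named, and a barrier is counted from the minimum at the reactant end of the path. Across the whole step the calculation gives a reaction energy of -21.2 kcal/mol in electronic energy between the minima at the two ends of the path at ωB97M-V/def2-TZVP//B3LYP-D3(BJ)/def2-SVP in the gas phase. The question of the medium comes next. Going from the gas phase to the SMD (solvation model based on density) continuum model of toluene at B3LYP-D3(BJ)/def2-SVP, in electronic energy, moves the barrier, counted from the reactant at its lowest located minimum, by 0.5 kcal/mol, which counts as about the same. Going from the gas phase to the SMD (solvation model based on density) continuum model of acetonitrile at B3LYP-D3(BJ)/def2-SVP, in electronic energy, moves the barrier, counted from the reactant at its lowest located minimum, by 0.6 kcal/mol, which counts as about the same. The height of the saddle point is the remaining question. The barrier in electronic energy above the minimum at the reactant end of the path in the gas phase, always with the saddle point and the minima on both sides as optimised at B3LYP-D3(BJ)/def2-SVP, comes to 26.5 kcal/mol at B3LYP-D3(BJ)/def2-SVP, 25.7 kcal/mol at B3LYP-D3(BJ)/def2-TZVP, 32.6 kcal/mol at M06-2X/def2-TZVP, 31.1 kcal/mol at ωB97X-D/6-311+G(d,p) and 31.5 kcal/mol at ωB97M-V/def2-TZVP. The blind forecast of 33.0 kcal/mol for the barrier in electronic energy above the minimum at the reactant end of the path at ωB97M-V/def2-TZVP//B3LYP-D3(BJ)/def2-SVP in the gas phase lies 1.5 kcal/mol over the calculated value and counts as a hit.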